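The forecaster saw only the drawn reaction, `C[C:9](C)=[N:1][NH:6][NH:8][OH:2]>>C[C:9](C)(/[N:1]=[NH+:6]\[NH-:8])[OH:2]`, the bonds that change, and the method to be used. It saw no energy, no distance and no bond order of the calculation.

What do the structures say? In `C[C:9](C)=[N:1][NH:6][NH:8][OH:2]` the carbon C9 bears two methyl groups and is doubly bonded to N1. The chain runs on through N6 to N8, and N8 carries the hydroxyl oxygen O2. In `C[C:9](C)([OH:2])/[N:1]=[NH+:6]\[NH-:8]` that hydroxyl group sits on C9. C9-O2 forms and N8-O2 breaks. As drawn, C9-N1 drops to a single bond and N6-N1 rises to a double bond, while N6 takes a formal positive charge and N8 a formal negative one. At the saddle point the reacting atoms form a ring of five atoms.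

How high did the climb look from there? The forecaster reasoned that the nitrogen-oxygen bond is weak and that the two methyl groups would steady positive character growing on the carbon. It thought that both points would help. The forecaster argued that the oxygen would have to travel across the chain of nitrogens to reach the carbon. It reasoned that the new bond would get no help from the pi system, so a costly passage was expected, but that premise was mistaken: the C9-N1 pi bond takes a direct part in forming the new bond.

Where on the path should the saddle point lie? The forecaster assumed that the charge-separated product would lie above the reactant. It therefore expected a saddle point that looks like the product. The breaking bond should then be stretched beyond a normal single bond, and the forming bond was expected to be advanced yet still longer than a finished one.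

Now the geometry. The optimised reactant has N8-O2 measuring 1.44 Å at the reactant end of the path, and the saddle point has N8-O2 measuring 2.08 Å at the transition state. On that distance, the forecast of 1.85 Å for N8-O2 was 0.23 Å too short.

The other bond of the pair comes next. The saddle point shows C9-O2 measuring 2.01 Å, and the path closes with C9-O2 measuring 1.41 Å at the product end of the path. The blind forecast of 2.05 Å for C9-O2 at the transition state was 0.04 Å too long, which counts as a hit.

How far have the bonds changed at that point? For what follows, the charges are IAO charges and the bond orders are of Wiberg's kind, in the IAO basis, at B3LYP-D3(BJ)/def2-SVP. In the calculation, C9-O2 stands at 37% of its change in bond order at the transition state, and N8-O2 stands at 63% of its change in bond order. Over the pair, on average the two forming and breaking bonds stand at 50% of their change in bond order. As to the place of the saddle point, the blind forecast that the transition state would be late does not hold: this is a central transition state.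

What does the passage cost? A convention is needed here: energies are given in electronic energy at ωB97M-V/def2-TZVP//B3LYP-D3(BJ)/def2-SVP in the gas phase, unless something else is named, and a barrier is counted from the minimum at the reactant end of the path. Along the computed route the path runs in one stage. The hydroxyl shift meets a barrier in electronic energy above the minimum at the reactant end of the path at ωB97M-V/def2-TZVP//B3LYP-D3(BJ)/def2-SVP in the gas phase that comes to 50.9 kcal/mol. Set against this number, the blind forecast of 45.0 kcal/mol for the barrier in electronic energy above the minimum at the reactant end of the path at ωB97M-V/def2-TZVP//B3LYP-D3(BJ)/def2-SVP in the gas phase was 5.9 kcal/mol too low.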